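What sits on the reacting atoms of `C[CH2:5][OH:8].C[C@H](C(F)F)[CH:1]=[O:6]>>C[CH:5]=[O:8].C[C@H](C(F)F)[CH2:1][OH:6]`? C5 carries a methyl group, H5 and the hydroxyl oxygen O8, which holds H8. C1 is an aldehyde carbon, double-bonded to O6, and its neighbouring carbon carries a methyl group and a difluoromethyl group.

The step drawn here, read from left to right, is an uncatalysed transfer of two hydrogens from an alcohol to a carbonyl group.

What has to change? The bonds H5-C5 and O8-H8 break, while H5-C1 and H8-O6 form. C5-O8 rises to a double bond, and C1-O6 drops to a single bond.

What could be said before any calculation? The forecaster judged such a metal-free transfer to be costly. It reasoned that the hydride would have to leave a saturated carbon. It expected no help from a base, an acid or a metal ion. The forecaster thought the difluoromethyl group would make C1 somewhat more electrophilic and trim the barrier slightly. On the energy of reaction, the forecaster reasoned that one alcohol and one aldehyde were traded for another pair, so the exchange should be close to thermoneutral. It expected the fluorinated aldehyde to be destabilized by its substituent. The products should therefore lie slightly below the reactants.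

Which number deserves the name barrier? The convention has to come first. Unless the sentence names something else, read every energy as electronic energy at ωB97M-V/def2-TZVP on geometries from B3LYP-D3(BJ)/def2-SVP in the gas phase and every barrier as measured from the separated molecules.

On that footing the calculation arrives at a barrier of 26.4 kcal/mol at ωB97M-V/def2-TZVP//B3LYP-D3(BJ)/def2-SVP in the gas phase, in electronic energy, above the separated molecules. The blind forecast of 42.0 kcal/mol for the barrier in electronic energy above the separated molecules at ωB97M-V/def2-TZVP//B3LYP-D3(BJ)/def2-SVP in the gas phase turned out 15.6 kcal/mol too high.

Is that the whole question? The nuclei vibrate, and with zero-point energy the climb comes to a barrier of 23.8 kcal/mol at ωB97M-V/def2-TZVP//B3LYP-D3(BJ)/def2-SVP in the gas phase, in electronic energy with zero-point energy, above the separated molecules. Next in line stands a barrier of 23.0 kcal/mol at ωB97M-V/def2-TZVP//B3LYP-D3(BJ)/def2-SVP in the gas phase, in enthalpy, above the separated molecules.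

A rate asks for something else. The free energy of activation is the gap in Gibbs free energy between the saddle point and the starting state, the quantity that enters a rate constant.

The harmonic treatment yields a barrier of 35.8 kcal/mol at ωB97M-V/def2-TZVP//B3LYP-D3(BJ)/def2-SVP in the gas phase, in free energy (harmonic, 1 atm), above the separated molecules. At B3LYP-D3(BJ)/def2-SVP in the gas phase, free energy (harmonic, 1 atm) in place of electronic energy raises the barrier, counted from the separated molecules, by 9.4 kcal/mol.

What do the low modes do to this? Treated after Grimme, they bring a barrier of 36.6 kcal/mol at ωB97M-V/def2-TZVP//B3LYP-D3(BJ)/def2-SVP in the gas phase, in free energy (low modes after Grimme, 1 atm), above the separated molecules.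

One choice remains open, the standard state. The harmonic figure then reads as a barrier of 33.9 kcal/mol at ωB97M-V/def2-TZVP//B3LYP-D3(BJ)/def2-SVP in the gas phase, in free energy (harmonic, 1 M), above the separated molecules. The Grimme treatment on that same footing comes to a barrier of 34.7 kcal/mol at ωB97M-V/def2-TZVP//B3LYP-D3(BJ)/def2-SVP in the gas phase, in free energy (low modes after Grimme, 1 M), above the separated molecules.

Where does the step lead? The path ends at a reaction energy of -4.8 kcal/mol at ωB97M-V/def2-TZVP//B3LYP-D3(BJ)/def2-SVP in the gas phase, in electronic energy, between the minima at the two ends of the path. A second level reports a reaction energy of -4.4 kcal/mol at B3LYP-D3(BJ)/def2-SVP in the gas phase, in electronic energy, between the minima at the two ends of the path. The separated molecules show a reaction energy of -3.1 kcal/mol at ωB97M-V/def2-TZVP//B3LYP-D3(BJ)/def2-SVP in the gas phase, in electronic energy, between the separate, relaxed molecules of the two sides. The blind forecast of -3.0 kcal/mol for the reaction energy in electronic energy between the separate, relaxed molecules of the two sides at ωB97M-V/def2-TZVP//B3LYP-D3(BJ)/def2-SVP in the gas phase turned out 0.1 kcal/mol too high, which counts as a hit.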